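What sits where in `Brc1ccc([C:9]([CH:2]=[C:6]=[O:10])=[O:4])cc1.[CH2:7]=[O:1]>>Brc1ccc([C:9]2=[CH:2][C:6](=[O:10])[O:1][CH2:7][O:4]2)cc1`: C9 carries the bromophenyl ring and the carbonyl oxygen O4, C2 bears one hydrogen and joins C9 to C6, and C6 is the ketene carbon with O10 on it. The partner is formaldehyde, with C7 double-bonded to O1. The new bonds are O4-C7 and C6-O1. In the drawing, C9-C2 rises to a double bond, while C2-C6, O4-C9 and C7-O1 each drop to a single bond. The product `O=C1C=C(c2ccc(Br)cc2)OCO1` has a six-membered ring.

The step drawn here, read from left to right, is a [4+2] cycloaddition of an alpha-oxoketene with a carbonyl compound to a 1,3-dioxin-4-one.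

The forecaster reasoned that C6 would be highly electrophilic, so O1 should attack it through an in-plane lone pair. It reasoned that O4 would become nucleophilic through developing enolate character and should close onto C7. The forecaster reasoned that the in-plane lone pairs would keep the barrier low. The forecaster judged that two pi bonds would be traded for two carbon-oxygen sigma bonds. One of them would be the weak pi bond of a cumulene, so the step should be clearly downhill in electronic energy.

For the heights, what follows is electronic energy at ωB97M-V/def2-TZVP on geometries from B3LYP-D3(BJ)/def2-SVP in the gas phase wherever nothing else is named, with each barrier counted from the separated molecules. The climb to the saddle point comes out as a barrier of 3.0 kcal/mol in electronic energy above the separated molecules at ωB97M-V/def2-TZVP//B3LYP-D3(BJ)/def2-SVP in the gas phase. The blind forecast of 11.0 kcal/mol for the barrier in electronic energy above the separated molecules at ωB97M-V/def2-TZVP//B3LYP-D3(BJ)/def2-SVP in the gas phase came out 8.0 kcal/mol too high.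

Now the other kinds of energy, one at a time. Zero-point energy is the vibrational energy that every molecule keeps even in its lowest state. With that term the step has a barrier of 5.2 kcal/mol in electronic energy with zero-point energy above the separated molecules at ωB97M-V/def2-TZVP//B3LYP-D3(BJ)/def2-SVP in the gas phase. Enthalpy comes next, and the saddle point shows a barrier of 4.2 kcal/mol in enthalpy above the separated molecules at ωB97M-V/def2-TZVP//B3LYP-D3(BJ)/def2-SVP in the gas phase. Free energy is the next stop, with a barrier of 16.8 kcal/mol in free energy (harmonic, 1 atm) above the separated molecules at ωB97M-V/def2-TZVP//B3LYP-D3(BJ)/def2-SVP in the gas phase. As a shift on the cheaper level, going from electronic energy to free energy (harmonic, 1 atm) at B3LYP-D3(BJ)/def2-SVP in the gas phase raises the barrier, counted from the separated molecules, by 13.8 kcal/mol. Giving the low modes their own treatment brings a barrier of 16.9 kcal/mol in free energy (low modes after Grimme, 1 atm) above the separated molecules at ωB97M-V/def2-TZVP//B3LYP-D3(BJ)/def2-SVP in the gas phase. The standard state is the last switch, and the harmonic treatment then has a barrier of 14.9 kcal/mol in free energy (harmonic, 1 M) above the separated molecules at ωB97M-V/def2-TZVP//B3LYP-D3(BJ)/def2-SVP in the gas phase. The same switch on the Grimme treatment brings a barrier of 15.1 kcal/mol in free energy (low modes after Grimme, 1 M) above the separated molecules at ωB97M-V/def2-TZVP//B3LYP-D3(BJ)/def2-SVP in the gas phase.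

Last question: where does the step lead? The path ends with a reaction energy of -30.0 kcal/mol in electronic energy between the minima at the two ends of the path at B3LYP-D3(BJ)/def2-SVP in the gas phase. The calculation also has a reaction energy of -30.0 kcal/mol in electronic energy between the minima at the two ends of the path at ωB97M-V/def2-TZVP//B3LYP-D3(BJ)/def2-SVP in the gas phase. The step delivers a reaction energy of -34.9 kcal/mol in electronic energy between the separate, relaxed molecules of the two sides at ωB97M-V/def2-TZVP//B3LYP-D3(BJ)/def2-SVP in the gas phase. The blind forecast of -28.0 kcal/mol for the reaction energy in electronic energy between the separate, relaxed molecules of the two sides at ωB97M-V/def2-TZVP//B3LYP-D3(BJ)/def2-SVP in the gas phase came out 6.9 kcal/mol too high.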